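The question: what does "the barrier" of the step `CN(C)C(=O)[C:7]1=[N:6][C@H:4](C)[CH2:9]1>>CN(C)C(=O)[C:7](=[CH2:9])/[N:6]=[CH:4]\C` amount to, and how does that number depend on the kind of energy and on the level of theory?

C4-C9 breaks, C7-C9 rises to a double bond, C4-N6 rises to a double bond and C7-N6 drops to a single bond. As drawn, from left to right, this step is a four-electron ring opening of a 1-azetine. The reactant carries a four-membered ring, and the product has no ring apart from none at all in its open chain of atoms. C4 bears the methyl group and ends doubly bonded to N6. C7 bears the dimethylamide group and ends doubly bonded to C9. N6 stays between C4 and C7.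

Three things are open. How high does the saddle point stand above the reactant? What becomes of that height as thermal terms enter? What do other levels give on the same geometries?

What follows is electronic energy at ωB97M-V/def2-TZVP on geometries from B3LYP-D3(BJ)/def2-SVP in the gas phase wherever nothing else is named, with each barrier counted from the reactant at its lowest located minimum. For this saddle point the calculation finds a barrier of 41.0 kcal/mol in electronic energy above the reactant at its lowest located minimum at ωB97M-V/def2-TZVP//B3LYP-D3(BJ)/def2-SVP in the gas phase.

With zero-point energy included, the step has a barrier of 39.3 kcal/mol in electronic energy with zero-point energy above the reactant at its lowest located minimum at ωB97M-V/def2-TZVP//B3LYP-D3(BJ)/def2-SVP in the gas phase. Enthalpy gives a barrier of 39.2 kcal/mol in enthalpy above the reactant at its lowest located minimum at ωB97M-V/def2-TZVP//B3LYP-D3(BJ)/def2-SVP in the gas phase. Harmonic free energy gives a barrier of 39.3 kcal/mol in free energy (harmonic, 1 atm) above the reactant at its lowest located minimum at ωB97M-V/def2-TZVP//B3LYP-D3(BJ)/def2-SVP in the gas phase.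

The treatment of low modes after Grimme places the entropy of each vibration between that of a harmonic oscillator and that of a free rotor, closer to the rotor the softer the vibration, while zero-point energy and enthalpy stay harmonic. This treatment yields a barrier of 39.4 kcal/mol in free energy (low modes after Grimme, 1 atm) above the reactant at its lowest located minimum at ωB97M-V/def2-TZVP//B3LYP-D3(BJ)/def2-SVP in the gas phase.

Next comes the standard state. Harmonic free energy now stands at a barrier of 39.3 kcal/mol in free energy (harmonic, 1 M) above the reactant at its lowest located minimum at ωB97M-V/def2-TZVP//B3LYP-D3(BJ)/def2-SVP in the gas phase. With the low modes after Grimme, the step shows a barrier of 39.4 kcal/mol in free energy (low modes after Grimme, 1 M) above the reactant at its lowest located minimum at ωB97M-V/def2-TZVP//B3LYP-D3(BJ)/def2-SVP in the gas phase.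

What does the passage to free energy do at the level of the geometries? Going from electronic energy to free energy (low modes after Grimme, 1 M) at B3LYP-D3(BJ)/def2-SVP in the gas phase lowers the barrier, counted from the reactant at its lowest located minimum, by 1.6 kcal/mol.

How high is the same saddle point at other levels? On the geometries optimised at B3LYP-D3(BJ)/def2-SVP, the saddle point's and those of the minima on both sides, the barrier in electronic energy above the reactant at its lowest located minimum in the gas phase comes to 38.2 kcal/mol at B3LYP-D3(BJ)/def2-SVP, 42.3 kcal/mol at M06-2X/6-31G(d), 40.2 kcal/mol at PBE0-D3(BJ)/def2-TZVP, 42.3 kcal/mol at ωB97X-D/def2-TZVP and 41.0 kcal/mol at ωB97M-V/def2-TZVP. Taken one at a time, set against B3LYP-D3(BJ)/def2-SVP, M06-2X/6-31G(d)//B3LYP-D3(BJ)/def2-SVP raises the barrier, counted from the reactant at its lowest located minimum, by 4.1 kcal/mol, both in electronic energy in the gas phase. Then, set against B3LYP-D3(BJ)/def2-SVP, PBE0-D3(BJ)/def2-TZVP//B3LYP-D3(BJ)/def2-SVP raises the barrier, counted from the reactant at its lowest located minimum, by 2.0 kcal/mol, both in electronic energy in the gas phase. And set against B3LYP-D3(BJ)/def2-SVP, ωB97X-D/def2-TZVP//B3LYP-D3(BJ)/def2-SVP raises the barrier, counted from the reactant at its lowest located minimum, by 4.2 kcal/mol, both in electronic energy in the gas phase.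

Where does the step lead? The step shows a reaction energy of -3.5 kcal/mol in electronic energy between the minima at the two ends of the path at B3LYP-D3(BJ)/def2-SVP in the gas phase. The same minima show a reaction energy of -1.1 kcal/mol in electronic energy between the minima at the two ends of the path at ωB97M-V/def2-TZVP//B3LYP-D3(BJ)/def2-SVP in the gas phase.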